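`O=[N+]([O-])c1cccc([C:7]([C:8]2=[C:9]([CH3:5])CCC2)=[O:1])c1`

Two bonds have to change on this board: H5-O1 has to form and H5-C5 has to break. Let us write the step out in full, from left to right: `O=[N+]([O-])c1cccc([C:7]([C:8]2=[C:9]([CH3:5])CCC2)=[O:1])c1>>O=[N+]([O-])c1cccc(/[C:7](=[C:8]2\CCC[C:9]2=[CH2:5])[OH:1])c1`. As drawn, from left to right, this step is a [1,5] sigmatropic shift of hydrogen from a methyl group, cis to the carbonyl group, to the oxygen of an enone or enal, giving a dienol.

We take our time over the left side. C5 is the methyl carbon, and it carries H5. C5 hangs on C9, C9 is double-bonded to C8, C8 is bonded to C7, and C7 is the carbonyl carbon with O1 on it. So the atoms from C5 to O1 make one unbroken chain, with H5 drawn at one end of it on the left side and at the other end on the right side. The ring in the middle of the drawing is a five-membered carbon ring. The carbonyl carbon also bears a benzene ring with a nitro group meta to it, and its drawn bonds stay as they are.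

Now the right side. The former H5 stands on O1, and C5 is a methylene end on C9. As drawn, C5-C9 rises to a double bond and C8-C7 rises to a double bond, C9-C8 drops to a single bond and C7-O1 drops to a single bond. So the drawn double bonds stand in new places along the chain.

What we want now concerns the path between these two drawings, and we put our conventions on the board. Energies are given in electronic energy at B3LYP-D3(BJ)/def2-SVP in the gas phase and a barrier is counted from the minimum at the reactant end of the path, unless something else is named. Bond orders are Wiberg bond orders in the IAO basis.

We begin with H5 and its two neighbours, C5 and O1: 8% of the way along the stretch of the path in which the bonds change, the electronic energy at B3LYP-D3(BJ)/def2-SVP in the gas phase lies 10.5 kcal/mol above the minimum at the reactant end of the path; H5-O1 measures 1.79 Å (bond order 0.06), H5-C5 measures 1.10 Å (0.86).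

Where does the transition state lie on the way of H5 from C5 to O1? The transition state comes at 44% of the stretch of the path in which the bonds change. How high does that point stand above the left side, with H5 on C5? The climb comes out as a 27.2 kcal/mol barrier above the minimum at the reactant end of the path, in electronic energy at B3LYP-D3(BJ)/def2-SVP in the gas phase, and beside it stands a 30.7 kcal/mol barrier above the minimum at the reactant end of the path, in electronic energy at ωB97M-V/def2-TZVP//B3LYP-D3(BJ)/def2-SVP in the gas phase. And how far have the changes around H5, C5 and O1 come there? Judged by how far the bond changes have come at the transition state, 53% on average (under 40% early, over 60% late), the transition state is central; the per cent of the stretch says where it lies on the way, which is another measure. Along the path the bonds change in one stage.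

We return to H5, C5 and O1 once more: 97% of the way along the stretch of the path in which the bonds change, the electronic energy at B3LYP-D3(BJ)/def2-SVP in the gas phase lies 14.7 kcal/mol above the minimum at the reactant end of the path; H5-O1 measures 0.98 Å (bond order 0.77), H5-C5 measures 1.88 Å (0.07).

From the point at 97% of that stretch the energy has 3.6 kcal/mol yet to fall to the minimum at the product end of the path. The step as a whole has a reaction energy that comes to 11.1 kcal/mol between the minima at the two ends of the path, in electronic energy at B3LYP-D3(BJ)/def2-SVP in the gas phase.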